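The forecaster's first thought on seeing the structures was that electrons would run in one closed loop. The structures are these: `C[C@H:2]1[CH:7]=[C:6](c2ccoc2)[CH2:1][C:8](=O)[O:5]1>>C/[CH:2]=[CH:7]\[C:6](c1ccoc1)=[CH2:1].O=[C:8]=[O:5]`. The step drawn here, read from left to right, is a retro-hetero-Diels-Alder loss of carbon dioxide from a 3,6-dihydro-2-pyranone to a diene.

The reactant holds a six-membered ring with one oxygen in it. Going round from that oxygen, the ring runs O5, C2 with its methyl group, C7, C6 with the furan ring, C1, and the carbonyl carbon C8. In the drawn step C1-C8 and C2-O5 break, while C1-C6 and C7-C2 rise to double bonds, C6-C7 drops to a single bond, and O5-C8 gains double-bond character on the way to carbon dioxide.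

The forecaster reasoned that six electrons would shift round this ring in a single transition state. It judged that the two breaking bonds would differ. The forecaster thought that positive character at C2 would be stabilised by the methyl group. It reasoned that the oxygen would be stabilised by the adjacent carbonyl. The forecaster argued that the cleavage of C1-C8 would be stabilised by conjugation with C6 and the furan ring. The forecaster expected the carbon-oxygen bond to lead and to be the longer of the two at the transition state. Both bonds were expected to stretch beyond normal single-bond lengths and to stop short of being severed. The forecaster reasoned that stable carbon dioxide and a conjugated diene would pull the transition state toward the reactant side. It argued that the new pi bonds would still need considerable stretching before paying back. The forecaster concluded that the transition state would be central. It expected a barrier typical of a thermal step of this type, lowered somewhat by the stabilising methyl and furyl groups.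

How high is the climb in the calculation? Energies are given in electronic energy at ωB97M-V/def2-TZVP//B3LYP-D3(BJ)/def2-SVP in the gas phase, unless something else is named, and a barrier is counted from the minimum at the reactant end of the path. On the geometries optimised at B3LYP-D3(BJ)/def2-SVP, the saddle point's and those of the minima on both sides, the barrier in electronic energy above the minimum at the reactant end of the path in the gas phase comes to 40.6 kcal/mol at B3LYP-D3(BJ)/def2-SVP, 39.5 kcal/mol at B3LYP-D3(BJ)/6-31G(d), 46.9 kcal/mol at M06-2X/6-311+G(d,p), 50.3 kcal/mol at M06-2X/6-31G(d) and 46.9 kcal/mol at ωB97M-V/def2-TZVP. The blind forecast of 31.0 kcal/mol for the barrier in electronic energy above the minimum at the reactant end of the path at ωB97M-V/def2-TZVP//B3LYP-D3(BJ)/def2-SVP in the gas phase was 15.9 kcal/mol too low.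

Across the whole step the calculation has a 3.8 kcal/mol reaction energy in electronic energy between the minima at the two ends of the path at ωB97M-V/def2-TZVP//B3LYP-D3(BJ)/def2-SVP in the gas phase.

Now the geometry of the carbon-carbon bond in the ring. The optimised structures have C1-C8 measuring 1.52 Å at the reactant end of the path, and next comes C1-C8 measuring 1.72 Å at the transition state. The forecast of 2.15 Å for C1-C8 was 0.43 Å too long.

The carbon-oxygen bond is the other one to inspect. Its optimised values are C2-O5 measuring 1.44 Å at the reactant end of the path, and next C2-O5 measuring 2.31 Å at the transition state. As to this distance, the forecast of 2.25 Å for C2-O5 was 0.06 Å too short, which counts as a hit.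

What do the electrons do along the way? The charges are IAO charges and the bond orders are of Wiberg's kind, in the IAO basis, at B3LYP-D3(BJ)/def2-SVP. The oxygen of the breaking bond carries a charge of -0.33 e on O5 at the reactant end of the path, and then a charge of -0.48 e on O5 at the transition state. Its partner carbon carries a charge of 0.10 e on C2 at the reactant end of the path, and then a charge of 0.06 e on C2 at the transition state.

For the bonds that change order, the calculation has a C1-C6 bond order of 1.21, a C7-C2 bond order of 1.50 and an O5-C8 bond order of 1.51. Beside these stands a C6-C7 bond order of 1.36. For the two breaking bonds, the bond order of C2-O5 at the transition state, 0.21, is smaller than that of C1-C8, 0.67. The path has a single stage, with a single imaginary frequency of 421i cm-1. Of the stretching of the two breaking bonds in the imaginary mode, C1-C8 makes up 42%. At the transition state, C1-C8 is less advanced than C2-O5.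

The last question is where the saddle point stands along the path. C1-C8 stands at 30% of its change in bond order at the transition state, and C2-O5 stands at 77% of its change in bond order. On average the two breaking bonds stand at 54% of their change in bond order. The blind forecast that the transition state would be central holds: the transition state is central.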